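Take the groups at the reacting atoms, as the reaction draws them: `O=C(C(F)(F)F)[C:5]1=[CH:3][CH2:4]C[CH2:7]1>>O=C(C(F)(F)F)[C:5]1=[CH:7]C[CH:4]=[CH:3]1.[H][H]`. What sits on C5? A carbonyl group, and the carbonyl carbon carries a trifluoromethyl group on its other side, so the reactant is a ketone with a five-membered carbon ring on one side of the carbonyl. C5 bears no hydrogen of its own. It is one end of the ring's carbon-carbon double bond, and C3 is the other end, with one hydrogen and no further group. What stands next to that double bond? C7 is bonded directly to C5, the carbon with the carbonyl group. C4 is bonded to C3, and C3 stands between it and C5. C4 and C7 are both methylene carbons with no substituent, and one hydrogen on each is named here after its carbon: H4 on C4 and H7 on C7. One unlabelled methylene carbon closes the ring, bonded to C4 and to C7. On the right of the arrow you find a five-membered carbon ring again, now with two double bonds, and a molecule of dihydrogen.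

As drawn, from left to right, this step is a loss of dihydrogen from a five-membered ring (a 1,4-elimination across the ring).

Which bonds have to change? Start with the hydrogens. One bond forms, H4-H7, and that is the bond of the dihydrogen. Two bonds break, H4-C4 and C7-H7, and each of C4 and C7 keeps its other hydrogen. What happens in the ring? C4-C3 rises to a double bond. C5-C7 rises to a double bond as well. C3-C5, the double bond of the reactant, drops to a single bond. Where does the unlabelled methylene carbon end up? It stays in the ring with both its hydrogens, and now stands between C4 and C7, the far ends of the two double bonds. The carbonyl group stays on C5, which in the product is doubly bonded to C7. The trifluoromethyl group stays on the carbonyl carbon.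

At B3LYP-D3(BJ)/def2-SVP in the gas phase: electronic energies, counted from the minimum at the reactant end of the path; a bond's progress is the share made of its change in Wiberg bond order between the path's two ends. This step's barrier is 61.5 kcal/mol and its reaction energy +33.3 kcal/mol. The saddle point in numbers: H4-H7 0.97 Å (bond order 0.50), H4-C4 1.61 Å (bond order 0.36) and C7-H7 1.56 Å (bond order 0.40). 56%: so far, on the mean, the three forming and breaking bonds have come at the saddle point; over 128 steps of the class, computed alike, the median is 47%, and the middle eight tenths run from 45% to 55%: this step lies at the upper edge of that span, within a point of its end. Halved at the median of their reaction energies, +10.1 kcal/mol, these steps show a median of 45% at the saddle points of the less uphill half and of 48% in the other half: in this class the bonds have come less far at the saddle points of the less uphill steps; this step is of the more uphill half. Three classes, computed alike and ordered by their median reaction energies, each with that median and, behind it, the median of how far the bonds have come at its saddle points: a 1,3-dipolar cycloaddition of a nitrile oxide to an alkene, 1,461 steps: -34.6 kcal/mol, 26%; a cycloreversion of a primary ozonide to a carbonyl oxide and a carbonyl compound, 32 steps: -10.1 kcal/mol, 54%; this step's class, 128 steps: +10.1 kcal/mol, 47%. Within 8 points of the median of this step's class: there lie eight of ten or more of its steps, and so much a next step of the class has to allow for; less far the less uphill that next step is. At the more reliable ωB97M-V/def2-TZVP the median reaction energy for the 1,3-dipolar cycloaddition of a nitrile oxide to an alkene would be about -45 kcal/mol in place of -34.6 kcal/mol.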